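`N#CC[N:5]=[N+:3]=[N-:2].CN(C)C(=O)[CH:4]=[CH2:1]`

Two bonds have to be made here, N5-C4 and N2-C1, and none has to be broken outright: `N#CC[N:5]=[N+:3]=[N-:2].CN(C)C(=O)[CH:4]=[CH2:1]>>CN(C)C(=O)[C@@H:4]1[N:5](CC#N)[N:3]=[N:2][CH2:1]1`. As drawn, from left to right, this step is a 1,3-dipolar cycloaddition of an azide to an alkene.

The azide is the left-hand molecule. Its chain of three nitrogens runs N5, N3, N2, with N3 carrying the formal plus charge and N2 the formal minus charge. N5 is the end that bears a methylene group, and that methylene group carries the cyano group. In the alkene partner, C4 and C1 are joined by a double bond. C1 is the bare end, a methylene carbon with two hydrogens. C4 carries one hydrogen and the carbonyl carbon of a dimethylamide group, whose nitrogen bears two methyl groups. The cyano group and the dimethylamide group stand outside the reacting atoms and stay as drawn.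

N5, the substituted end of the azide, joins C4, the carbon with the dimethylamide group. N2, the other end of the azide, joins C1, the methylene end of the alkene. Alongside these two new bonds, N5-N3 drops to a single bond and C4-C1 drops to a single bond. N3-N2 is drawn as a double bond on both sides of the arrow, and the formal charges on N3 and N2 are absent from the right-hand side.

What is new in the product is a five-membered ring of C4, N5, N3, N2 and C1. C4 now bears its hydrogen, the dimethylamide group, N5 and C1, and it is drawn with a defined configuration.

On geometries from B3LYP-D3(BJ)/def2-SVP throughout: electronic energies in the gas phase, with barriers from the separated molecules. This step's barrier is 5.7 kcal/mol at B3LYP-D3(BJ)/def2-SVP and 12.3 kcal/mol at ωB97M-V/def2-TZVP: it moves by +6.6 kcal/mol. For that change the class's median is +6.3 kcal/mol over 443 steps computed alike; eight of ten lie between +5.4 kcal/mol and +7.2 kcal/mol; this step lies inside that span. Add the class's median to a barrier at B3LYP-D3(BJ)/def2-SVP: in eight of ten or more of these steps the sum lay within 0.9 kcal/mol of the barrier at ωB97M-V/def2-TZVP; on a next step of the class allow for as much. Held against this step: the sum, 12.0 kcal/mol, lies 0.3 kcal/mol from the barrier at ωB97M-V/def2-TZVP, 12.3 kcal/mol: inside the allowance.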